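`O=[N+]([O-])c1cccc([C@H:6]2[CH:3]=[CH:5][CH2:1][S@:8](=O)[O:2]2)c1>>O=[N+]([O-])c1cccc(/[CH:6]=[CH:3]/[CH:5]=[CH2:1])c1.O=[S:8]=[O:2]`

`O=[S@:8]1[CH2:1][CH:5]=[CH:3][C@H:6](Cc2ccccc2)[O:2]1>>O=[S:8]=[O:2].c1ccc(C/[CH:6]=[CH:3]/[CH:5]=[CH2:1])cc1`

The two reactions shown share their class: either one, taken from left to right as drawn, is a retro-hetero-Diels-Alder loss of sulfur dioxide from a sultine to a diene.

The single change between the two structures is the group on C6: a 3-nitrophenyl group in the 3-nitrophenyl member, a benzyl group in the benzyl member. On the left-hand side of each reaction stands one molecule, a six-membered ring of C6, C3, C5, C1, S8 and O2, with a double bond between C3 and C5 and an oxygen outside the ring on S8. On the right-hand side stand two molecules: sulfur dioxide, made up of S8, O2 and that outer oxygen, and an open chain of four carbons, C1, C5, C3 and C6, with C1 as a methylene end. In both reactions two bonds break, C1-S8 and C6-O2. C1-C5 rises to a double bond, C3-C6 rises to a double bond, O2-S8 rises to a double bond, and C5-C3 drops to a single bond. On both sides the group sits on C6, itself an atom whose bonds change: C6 is bonded to O2 on the left-hand side and doubly to C3 on the right-hand side. In the 3-nitrophenyl member the atom attached to C6 is a carbon of the benzene ring, and the nitro group stands meta to that carbon. In the benzyl member the atom attached to C6 is a methylene carbon, which carries the phenyl ring.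

The structures of reactants and products were optimised once, at B3LYP-D3(BJ)/def2-SVP, and their harmonic frequencies come from that level too; one definition serves both members: right-hand side less left-hand side, taken between the separate, relaxed molecules of the two sides; the level B3LYP-D3(BJ)/def2-SVP and the gas phase are common to the four reaction energies; lower means more negative or less positive, and a lower member is named only where the two differ by more than 1.0 kcal/mol; the conditions behind a free energy are an ideal gas at 1 atm for each molecule, and 298.15 K; one molecule ends as two in both reactions: translation and rotation are gained at the cost of vibration, a gain of entropy that the free energy counts and the electronic energy does not.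

The 3-nitrophenyl member has a reaction energy of 9.3 kcal/mol in electronic energy, the benzyl member one of 16.4 kcal/mol, so that the 3-nitrophenyl member lies 7.1 kcal/mol lower.

Taken in free energy, the reaction energy is -6.0 kcal/mol in the 3-nitrophenyl member's case and -0.5 kcal/mol in the benzyl member's: the 3-nitrophenyl member is lower in reaction energy by 5.5 kcal/mol.

Subtracting the 3-nitrophenyl member's reaction energy from the benzyl member's gives the energy of a formal exchange: the benzyl member's reaction forwards, the 3-nitrophenyl member's backwards.

The 3-nitrophenyl member's reaction energy shifts by -15.3 kcal/mol between electronic energy and free energy; the benzyl member's shifts by -16.9 kcal/mol; the difference between the two changes by 1.6 kcal/mol, from +7.1 kcal/mol to +5.5 kcal/mol.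

In this class, where 306 pairs of 266 reactions are counted, 0.4 kcal/mol is the median size of a difference's change, 16.2 kcal/mol that of a reaction energy's shift; in eight pairs out of ten the change is 0.7 kcal/mol or less; a lower member is named in electronic energy in 159 pairs; in free energy that member stays lower in 138, gives way in none, and the call is too close in 21; the pairs counted for the class include this pair.

Looking ahead to the next pair of this class, the difference in electronic energy serves as the estimate in free energy, to within 0.7 kcal/mol eight times out of ten; the ranking is kept in 138 of 159 ranked pairs; one reaction energy alone shifts by 16.2 kcal/mol in the median, at least double the 0.4 kcal/mol of a difference; whether the harmonic treatment is right in itself, these counts do not say.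

Held against that rule, this pair's difference changes by 1.6 kcal/mol, outside the rule's 0.7 kcal/mol; and the 3-nitrophenyl member keeps the lower reaction energy from electronic energy to free energy.

How often such an estimate holds was counted on some computed cases of the class; for further cases it may hold less often.

A basis as small as def2-SVP describes oxidised sulfur poorly. B3LYP-D3(BJ)/def2-SVP puts the electronic reaction energies too high: on the same geometries ωB97M-V/def2-TZVP gives +6.1 kcal/mol for the 3-nitrophenyl member and +10.3 kcal/mol for the benzyl member.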